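Notes to self on the fragmentation `N[O:5][C:6](=O)[CH:9](N)[CH:2]=O>>N[CH:9]=[C:6]=O.N[O:5][CH:2]=O`. Start with what is drawn. The reactant `N[O:5][C:6](=O)[CH:9](N)[CH:2]=O` is an ester whose single-bonded oxygen O5 carries an amino group. The ester carbonyl carbon is C6. Next to it sits C9, which bears an amino group and a formyl group; the formyl carbon is C2. The products are `N[CH:9]=[C:6]=O`, which keeps C9 and C6, and `N[O:5][CH:2]=O`, which keeps O5 and C2.

Bookkeeping of the bonds: C2-O5 forms. C9-C2 breaks. C6-O5 breaks. C9-C6 rises to a double bond. So the formyl group moves from carbon to oxygen, and O5 leaves C6 with it. The reacting atoms O5, C6, C9 and C2 form a ring of four atoms at the transition state.

What would one expect from the structures alone? The forecaster reasoned that a four-centre shift of this kind should cost a lot of energy. It thought that three features would bring the cost down. The forecaster judged O5 a fair nucleophile toward the formyl carbon C2. It reasoned that the amino group on C9 would support the growing ketene and ease the loss of the formyl group, though it was probably mistaken about the ketene, which an amino group tends to destabilise. The forecaster argued that the amino group on O5 would make that oxygen a better leaving group from C6. It therefore expected O5 to bond to C2 while C6-O5 stretches, and it expected C9-C2 to give way only afterwards. The forecaster pictured a path in two stages, with C6-O5 changing ahead of C9-C2. It expected the single transition state to lie midway in geometry.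

Now the path itself, from the reactant end. Conventions that I need to keep straight: barriers are counted from the minimum at the reactant end of the path; unless something else is named they are given in electronic energy, in the gas phase, at B3LYP-D3(BJ)/def2-SVP. Also, charges are IAO charges and bond orders are Wiberg bond orders in the IAO basis.

The thing to look at on the way up is where the three bonds of the ring stand and what that has cost. In the calculation, 24% into the stretch of the path in which the bonds change, the electronic energy at B3LYP-D3(BJ)/def2-SVP in the gas phase stands at 28.5 kcal/mol above the minimum at the reactant end of the path; C2-O5 is 2.10 Å long (bond order 0.13), C9-C2 is 1.71 Å long (0.80), C6-O5 is 1.42 Å long (0.92).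

Where is the top? The transition state lies at 59% of the stretch of the path in which the bonds change. The climb comes out as a barrier in electronic energy above the minimum at the reactant end of the path at B3LYP-D3(BJ)/def2-SVP in the gas phase that comes to 59.4 kcal/mol. A single point on the same geometry gives a barrier in electronic energy above the minimum at the reactant end of the path at ωB97M-V/def2-TZVP//B3LYP-D3(BJ)/def2-SVP in the gas phase that comes to 63.9 kcal/mol. On the height, the blind forecast of 40.0 kcal/mol for the barrier in electronic energy above the minimum at the reactant end of the path at B3LYP-D3(BJ)/def2-SVP in the gas phase was 19.4 kcal/mol too low. As for the location of the saddle point, the blind forecast that the transition state would be central holds: judged by how far the bond changes have come, the transition state is central.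

Past the top, look at the same three bonds again, now on the product side. Here 75% into the stretch of the path in which the bonds change, the electronic energy at B3LYP-D3(BJ)/def2-SVP in the gas phase stands at 52.7 kcal/mol above the minimum at the reactant end of the path; C2-O5 is 1.44 Å long (bond order 0.88), C9-C2 is 2.33 Å long (0.12), C6-O5 is 2.07 Å long (0.18).

How do the changes line up along the path? For the two breaking bonds, C9-C2 reaches half of its change at 51% of the stretch of the path in which the bonds change, and C6-O5 reaches half of its change at 51% of that stretch. For the new bond, C2-O5 reaches half of its change at 56% of that stretch. The blind forecast that C6-O5 would change before C9-C2 along the path stays open: the calculation does not settle it. Concerning the shape of the path: the forecast that the path would run in two stages does not hold: along the path the bonds change in one stage.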